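In `COC(OC)[C:5](=[C:1]=[O:4])[C:8](C)=[O:3].CO[C:7]#[CH:9]>>COC(OC)[c:5]1[c:1](=[O:4])[c:7](OC)[cH:9][o:3][c:8]1C`, what has to break lies inside multiple bonds of both reactants, and O3-C9 and C1-C7 are the new bonds to be made.

The step drawn here, read from left to right, is a [4+2] cycloaddition of an alpha-oxoketene with an alkyne to a 4H-pyran-4-one.

What is the ketene partner? In `COC(OC)[C:5](=[C:1]=[O:4])[C:8](C)=[O:3]`, C1 carries O4 and stands double-bonded to C5. C5 bears a dimethoxymethyl group and is joined to C8, the carbon of an acetyl group, which holds O3 as its carbonyl oxygen along with a methyl group.

What is the alkyne? The molecule `[CH:9]#[C:7]OC` is methoxyacetylene, with a triple bond between C7 and C9. C7 bears the methoxy group and C9 bears a hydrogen.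

Which atoms meet? The reacting ends of the ketene are O3 and C1, with C8 and C5 lying between them. C1 meets C7, the alkyne carbon with the methoxy group. O3 meets C9, the alkyne carbon with the hydrogen.

What becomes of the old multiple bonds as drawn? C5-C1 drops to a single bond. C8-C5 rises to a double bond. O3-C8 drops to a single bond. C9-C7 drops to a double bond.

What stands on the product side? The single molecule `CO[c:7]1[cH:9][o:3][c:8](C)[c:5](C(OC)OC)[c:1]1=[O:4]` has a ring of six atoms, running O3, C9, C7, C1, C5, C8 and back to O3. C1 is the ring carbonyl carbon, with O4 as its oxygen.

The two levels differ in how the energy is computed, not in the structures: the geometries are those of B3LYP-D3(BJ)/def2-SVP; the comparison is of electronic energies in the gas phase; a reaction energy is the difference between the separate, relaxed molecules of the two sides.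

From B3LYP-D3(BJ)/def2-SVP to ωB97M-V/def2-TZVP this step's reaction energy goes from -66.8 kcal/mol to -60.6 kcal/mol; that is a shift of +6.2 kcal/mol.

In this class, with 277 steps counted, the shift has its median at +6.0 kcal/mol; +4.5 kcal/mol to +7.2 kcal/mol holds eight of ten; this step is among those counted and lies inside that span.

On a further step of the class, its reaction energy at B3LYP-D3(BJ)/def2-SVP plus 6.0 kcal/mol stands for the one at ωB97M-V/def2-TZVP; 1.5 kcal/mol is the margin (how far that span reaches from its median); the margin is on the shift between the two levels alone, not on how accurate either level is.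

For this step the rule yields -66.8 kcal/mol plus 6.0 kcal/mol, that is -60.8 kcal/mol, where ωB97M-V/def2-TZVP gives -60.6 kcal/mol; the two values lie 0.2 kcal/mol apart, inside the margin.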